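`CC[N+:3](=[CH2:7])[O-:2].COC(=O)CC[C:8]#[CH:1]`

Let us start with the ring on the board: five atoms, running C7, N3, O2, C1, C8 and back to C7. Three of them come from the nitrone and two from the alkyne, and the whole change as drawn is `CC[N+:3](=[CH2:7])[O-:2].COC(=O)CC[C:8]#[CH:1]>>CC[N:3]1[CH2:7][C:8](CCC(=O)OC)=[CH:1][O:2]1`.

The step drawn here, read from left to right, is a 1,3-dipolar cycloaddition of a nitrone to an alkyne.

Let us read the left side slowly. In the nitrone, C7 is a methylene end, double-bonded to N3. N3 carries the ethyl group and the positive charge, and O2 sits on N3 with the negative charge. In the alkyne, C1 is the terminal carbon and keeps its one hydrogen. C8 is the inner carbon, and it carries a chain of two methylene groups that ends in the methyl ester group.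

Now the right side. Two bonds form, C7-C8 and O2-C1, so the ring closes. C7-N3 drops to a single bond. C8-C1 is drawn triple on the left and double on the right, and it stands in the new ring with the hydrogen on C1 and the ester chain on C8. N3-O2 is drawn single on both sides, and the charges on N3 and O2 are gone from the drawing on the right.

Before we walk along the path, we agree on our terms. The level is B3LYP-D3(BJ)/def2-SVP in the gas phase, the energies are given in electronic energy and a barrier is counted from the complex of the two partners, unless something else is named. Bond orders are Wiberg bond orders in the IAO basis and charges are IAO charges.

We begin at the reactant end and keep our eyes on the atom pairs C7, C8 and O2, C1. How long are C7-C8 and O2-C1 partway up, and what is the energy there? 26% of the way along the stretch of the path in which the bonds change, the electronic energy at B3LYP-D3(BJ)/def2-SVP in the gas phase lies 14.9 kcal/mol above the complex of the two partners; C7-C8 measures 2.36 Å (bond order 0.18), O2-C1 measures 2.26 Å (0.18).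

Where does the transition state lie? 41% of the stretch of the path in which the bonds change lies before the transition state.

And how high is it? The calculation gives a 17.3 kcal/mol barrier above the complex of the two partners, in electronic energy at B3LYP-D3(BJ)/def2-SVP in the gas phase. Beside it stands a 20.6 kcal/mol barrier above the complex of the two partners, in electronic energy at ωB97M-V/def2-TZVP//B3LYP-D3(BJ)/def2-SVP in the gas phase.

How far have the two forming bonds come at that saddle point? At the transition state the two forming bonds stand, on average, at 33% of their change in bond order; under 40% counts as early and over 60% as late, so it is early; the per cent of the stretch measures something else, the place on the way. The path has a single stage.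

On the other side of the transition state, we read C7-C8 and O2-C1 once again. 100% of the way along the stretch of the path in which the bonds change, the electronic energy at B3LYP-D3(BJ)/def2-SVP in the gas phase lies 29.5 kcal/mol below the complex of the two partners; C7-C8 measures 1.55 Å (bond order 0.96), O2-C1 measures 1.45 Å (0.99). The path goes on beyond the point at 100% of that stretch: the energy there is still 11.2 kcal/mol above the minimum at the product end of the path. This step carries a -40.7 kcal/mol reaction energy between the minima at the two ends of the path, in electronic energy at B3LYP-D3(BJ)/def2-SVP in the gas phase.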